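The question: for `c1(Oc2c[n:2]cc(F)c2)nc(NC(=O)c2cccc(c2)Cl)cnc1.[Br:7][CH2:8]C=C>>C=C[CH2:8][n+:2]1cc(cc(c1)Oc1nc(cnc1)NC(c1cc(Cl)ccc1)=O)F.[Br-:7]`, how high is the barrier and how long are the two changing bonds at the saddle point?

The forecaster saw only the structures, the bonds that change and the setting of the calculation; it saw no number from it. The drawing shows a substitution of halide by the ring nitrogen of a pyridine-type heteroarene. The substrate holds three rings: a fluorinated pyridine ring with N2 as its ring nitrogen, a pyrazine ring joined to it through an ether oxygen, and a chlorophenyl ring attached to the pyrazine through an amide group. In the allyl bromide, Br7 sits on C8, the methylene carbon next to the vinyl group. N2-C8 forms and C8-Br7 breaks. Both reactants are neutral, and the products are a ring cation with a formal positive charge on N2 and a bromide ion.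

The forecaster reasoned that two neutral partners would turn into an ion pair and that electrostatics alone would pay for the separation of charge. The forecaster argued that the fluorine and the aryloxy group would withdraw density and leave the lone pair on N2 less available. That should raise the barrier. The forecaster expected the vinyl group beside C8 to help at the reacting centre. It also expected bromide to leave well and the large, polarisable substrate to stabilise the growing charge. These effects should take some energy off the barrier. The forecaster expected C8-Br7 to be strongly stretched, since the bromide would have to be substantially ionised. The forecaster pictured N2-C8 as fairly short at the saddle point, and it thought that picture product-like.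

Now to the answer. The source of energies and coordinates is OrbMol v2 (a neural network potential). Gas-phase electronic energy is meant, counted from the complex of both partners, except where stated. In the calculation the step needs a barrier of 32.3 kcal/mol. The blind guess of 24.0 kcal/mol for the barrier was 8.3 kcal/mol too low. The barrier belongs to a single initial conformer.

The second part concerns the two bonds. GFN2-xTB provided both the charges and the Wiberg bond orders. The two bonds that change come with a bond order of 0.39 for N2-C8 in the transition structure and a bond order of 0.42 for C8-Br7. The forming bond shows an N2-C8 separation of 1.50 Å at the product end and an N2-C8 distance of 1.92 Å at the transition state. The forecast of 2.00 Å for N2-C8 ended up 0.08 Å too long. The breaking bond shows C8-Br7 measuring 1.96 Å at the path's start and a C8-Br7 distance of 2.59 Å at the saddle point. The forecast of 2.50 Å for C8-Br7 lay 0.09 Å too short. The potential was trained to match ωB97M-V/def2-TZVPD.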